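Here on the board is the whole drawing: `CCOC(=O)[C@@:4]1([O:3][C:5](SC)=[S:6])CC[CH2:7]1>>CCOC(=O)[C:4]1=[CH:7]CC1.CS[C:5](=[O:3])[SH:6]`. The forecaster pictured the thione sulfur S6 reaching over to H7 on C7 in a six-membered cyclic array. The step drawn here, read from left to right, is a Chugaev elimination.

Let us read the structures slowly before we go on. C4 belongs to a four-membered ring and carries the ester group and O3. O3 is joined to C5, and C5 bears S6 and a methylthio group. C7 is a ring neighbour of C4 and carries H7. C4-O3 and H7-C7 break, and H7-S6 forms. The ring keeps its four atoms in `CCOC(=O)C1=CCC1`, and the other product is `CSC(=O)S`.

Now we follow the forecaster through the reasoning. It reasoned that C4-O3 could stretch ahead of the hydrogen transfer because C4 is tertiary and carries the ester group. The forecaster expected the alkyl substitution to tolerate positive charge building at C4. The forecaster thought that conjugation of the new double bond with the ester carbonyl should lower the energy of the forming alkene. A secondary hydrogen on C7 should work against a very low barrier. From that balance the forecaster inferred a single figure for the barrier. The hydrogen transfer should lag behind the carbon-oxygen cleavage at the transition state. The forecaster expected H7-C7 to be only moderately stretched and H7-S6 to be still long. Over all three changing bonds the transition state should sit roughly midway, and the forecaster concluded that it would be central.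

We leave that reasoning on the board and turn to the calculation. We start with the height of the climb, and one convention goes up beside it. Unless something else is named, barriers are counted from the minimum at the reactant end of the path and given in free energy (harmonic, 1 atm), in the gas phase, at ωB97M-V/def2-TZVP//B3LYP-D3(BJ)/def2-SVP. For this step the calculation arrives at a barrier that comes to 41.7 kcal/mol above the minimum at the reactant end of the path, in free energy (harmonic, 1 atm) at ωB97M-V/def2-TZVP//B3LYP-D3(BJ)/def2-SVP in the gas phase. The blind forecast of 33.0 kcal/mol for the barrier in free energy (harmonic, 1 atm) above the minimum at the reactant end of the path at ωB97M-V/def2-TZVP//B3LYP-D3(BJ)/def2-SVP in the gas phase proved 8.7 kcal/mol too low. For the step from end to end we also write down a 7.1 kcal/mol reaction energy between the minima at the two ends of the path, in free energy (harmonic, 1 atm) at ωB97M-V/def2-TZVP//B3LYP-D3(BJ)/def2-SVP in the gas phase.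

Next we draw the saddle point itself, and we take the migrating hydrogen at its carbon. The optimised structure takes us from H7-C7 measuring 1.10 Å at the reactant end of the path to H7-C7 measuring 1.22 Å at the transition state. The forecast of 1.31 Å for H7-C7 proved 0.09 Å too long, which counts as a hit. On the sulfur side the path ends with H7-S6 measuring 1.35 Å at the product end of the path, and the saddle point has H7-S6 measuring 1.84 Å at the transition state. The forecast of 1.70 Å for H7-S6 proved 0.14 Å too short. The carbon-oxygen bond runs from C4-O3 measuring 1.43 Å at the reactant end of the path to C4-O3 measuring 2.15 Å at the transition state. The reacting atoms form a ring of six atoms here, with an angle H7-C7-C4-O3 of -2° at the transition state.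

Lengths alone leave us wanting the electrons, so we add a second convention to the board. The bond orders are of Wiberg's kind, in the IAO basis and the charges are IAO charges, at B3LYP-D3(BJ)/def2-SVP. At the saddle point we read an H7-S6 bond order of 0.29 at the transition state and an H7-C7 bond order of 0.62. The bond order of C4-O3 at the transition state, 0.24, is smaller than that of H7-C7, 0.62. Around the ring we also find a C7-C4 bond order of 1.27 at the transition state, an O3-C5 bond order of 1.52 and a C5-S6 bond order of 1.29. On the departing oxygen we note a charge of -0.29 e on O3 at the reactant end of the path and a charge of -0.43 e on O3 at the transition state.

How does the path get there? The path runs in one stage. Along the path H7-C7 lags behind C4-O3, and along the path H7-S6 lags behind C4-O3. How far has each bond come at the top of the climb? H7-S6 has covered 30% of the way to its product bond order at the transition state, H7-C7 has covered 35% of the way to its product bond order, and C4-O3 has covered 73% of the way to its product bond order. The three forming and breaking bonds have made 46% of their change in bond order on average. The blind forecast that the transition state would be central holds: this is a central transition state.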